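The labelled reaction `C[C:4]1=[CH:3][C@H:7](c2ccccc2)[N:9]=[N:8][CH2:2]1>>C[C:4](/[CH:3]=[CH:7]\c1ccccc1)=[CH2:2].[N:9]#[N:8]` places the groups at once: C7 carries a phenyl group and one hydrogen, C2 is a methylene, C4 carries a methyl group, and C3 carries one hydrogen. N8 and N9 carry no substituent and are joined to each other by a double bond. The ring of the reactant is six-membered, running from C2 through C4, C3, C7, N9 and N8 back to C2. Its one carbon-carbon double bond is C3-C4. C2 stands on C4 and C7 stands on C3, and each of these two carbons also holds one of the ring nitrogens. C7 is the one stereocentre of the reactant. The two carbon-nitrogen bonds of the ring are therefore unlike as drawn: C7-N9 starts from the carbon with the phenyl group, C2-N8 from the methylene.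

What has to happen can be read from the two sides of the reaction. C7-N9 breaks and C2-N8 breaks, which releases the two nitrogens as `[N:9]#[N:8]`. The four ring carbons stay bonded in a row and make up the chain of the diene `[CH2:2]=[C:4](C)/[CH:3]=[CH:7]\c1ccccc1`. C4-C2 rises to a double bond, C7-C3 rises to a double bond, and C3-C4 drops to a single bond. N8-N9, double as drawn in the reactant, is the triple bond of the product. The methyl group stays on C4, which becomes the branch point of the diene, and the phenyl group stays on C7, now at one end of the chain. As drawn, C4 and the phenyl group stand cis across C3-C7. In the diene C7 is doubly bonded to C3, and the stereocentre is gone. One saddle point lies between the two sides, and what remains is the height of this step's barrier.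

Each number in a solvent rests on single points at the gas-phase geometries, in electronic energy at B3LYP-D3(BJ)/def2-SVP, and is set against the gas phase; the barrier is counted from the minimum at the reactant end of the path; up to 0.5 kcal/mol counts as about the same. The calculation gives this step a barrier of 10.3 kcal/mol in the gas phase. With the conductor-like model, acetonitrile raises the barrier by 2.4 kcal/mol; toluene raises it by 1.3 kcal/mol. With SMD, acetonitrile raises the barrier by 3.0 kcal/mol; toluene raises it by 1.6 kcal/mol. For acetonitrile SMD leaves the barrier 0.6 kcal/mol above the conductor-like model's, the larger of the two gaps between the models. Charges are IAO charges. The labelled atoms are the carbons C2, C3, C4 and C7 and the nitrogens N8 and N9, where C7-N9 and C2-N8 break, C7-C3 and C4-C2 rise to double bonds, C3-C4 drops to a single bond, and N8-N9 is double as drawn in the reactant and triple in the product. At the transition state the labelled atoms bear about as much charge, signs aside, as at the reactant end of the path. Of every 100 steps computed alike whose labelled atoms bear about as much charge, signs aside, at the transition state, acetonitrile in the conductor-like model lowers the barrier in 51, leaves it about the same in 33 and raises it in 16: this step is one of the 16 with the higher barrier; in SMD acetonitrile raises this step's barrier.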